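`C[N+:3]([B-:6](F)(F)[CH2:2][C:5](c1c(F)c(F)c(F)c(F)c1F)=[CH2:8])=[CH2:9]>>C[N:3]([B:6](F)F)[CH2:9][CH2:8][C:5](c1c(F)c(F)c(F)c(F)c1F)=[CH2:2]`

`C[N+:3]([B-:6](F)(F)[CH2:2][C:5](c1cccc(Cl)c1)=[CH2:8])=[CH2:9]>>C[N:3]([B:6](F)F)[CH2:9][CH2:8][C:5](c1cccc(Cl)c1)=[CH2:2]`

Read from left to right, both reactions drawn here are of one class: each is a transfer of the allyl group from boron to the imine carbon within the adduct of an allylborane with an imine, over a ring of six, giving an aminoborane.

Both reactions share the same six reacting atoms, C9, N3, B6, C2, C5 and C8, and the same bonding among them. In the reactant of the pentafluorophenyl member and in that of the 3-chlorophenyl member, N3 carries a methyl group, a double bond to the methylene carbon C9 and a bond to B6. As drawn, N3 has a positive formal charge and B6 a negative one. B6 also holds two fluorine atoms and the methylene carbon C2. C2 is bonded to C5, and C5 has a double bond to the terminal methylene carbon C8. In both members, C8-C9 forms and C2-B6 breaks. In the same step, C8-C5 drops to a single bond, C5-C2 rises to a double bond and N3-C9 drops to a single bond. Each product is a neutral aminoborane: N3 keeps its methyl group and B6, which keeps its two fluorine atoms, and C9 now links N3 through C8 to C5, with C2 as the new terminal methylene carbon. The one group changed is the aryl ring on C5. In the pentafluorophenyl member, fluorine occupies all five free ring positions; in the 3-chlorophenyl member, one chlorine atom stands meta to the ring carbon bonded to C5. This aryl ring lies outside the ring of six, directly on C5, which stands next to C8, the atom that gains a bond, and next to C2, the atom that loses one.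

Both members' barriers are counted from the reactant at its lowest located minimum; all barriers here are electronic energies in the gas phase; the geometries come from B3LYP-D3(BJ)/def2-SVP for both levels; which barrier is the lower is said only for gaps over 1.0 kcal/mol. At B3LYP/def2-SVP the calculation gives 8.6 kcal/mol for the pentafluorophenyl member and 3.5 kcal/mol for the 3-chlorophenyl member: the 3-chlorophenyl member has the lower barrier, by 5.1 kcal/mol. The barriers at B3LYP-D3(BJ)/def2-SVP are 7.1 kcal/mol for the pentafluorophenyl member and 3.9 kcal/mol for the 3-chlorophenyl member, a gap of 3.2 kcal/mol with the 3-chlorophenyl member as the lower. From B3LYP/def2-SVP to B3LYP-D3(BJ)/def2-SVP the pentafluorophenyl member's barrier moves by -1.5 kcal/mol and the 3-chlorophenyl member's by +0.4 kcal/mol; with its sign, as the 3-chlorophenyl member's barrier less the pentafluorophenyl member's, the gap reads -5.1 kcal/mol and then -3.2 kcal/mol: a move of 1.9 kcal/mol. Among 101 counted pairs that 97 reactions of the class form, a gap moves by 0.3 kcal/mol in the median where a barrier moves by 1.5 kcal/mol (sizes alone), and by 1.1 kcal/mol or less in eight pairs of ten; of the 73 pairs whose gap is called at B3LYP/def2-SVP, the order at B3LYP-D3(BJ)/def2-SVP is the same in 64, the reverse in none and too close to call in 9; this pair is among those counted. If a further pair of this class is in question, the gap at B3LYP/def2-SVP carries over to B3LYP-D3(BJ)/def2-SVP as it is, within 1.1 kcal/mol in eight cases of ten; against a gap's 0.3 kcal/mol, a barrier's own median move is 1.5 kcal/mol: twice as much or more; what is counted is what the change of level does to a pair's gap, not the error of either level. Worked on this pair: a move of 1.9 kcal/mol, beyond the allowance of 1.1 kcal/mol; the pair's order holds: the 3-chlorophenyl member has the lower barrier at B3LYP/def2-SVP and at B3LYP-D3(BJ)/def2-SVP.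

How often such an estimate holds was counted on some computed cases of the class; for further cases it may hold less often.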